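`C[c:3]1[n:1][n:11][cH:9][n:4][n:8]1.C[CH:2]=[CH2:10]>>C[C@:3]12[N:1]=[N:11][C@H:9]([N:4]=[N:8]1)[CH2:10][C@@H:2]2C`

`C[c:3]1[n:1][n:11][cH:9][n:4][n:8]1.CC(C)O[CH:2]=[CH2:10]>>CC(C)O[C@H:2]1[C@@:3]2(C)[N:1]=[N:11][C@H:9]([N:4]=[N:8]2)[CH2:10]1`

One class holds both reactions shown: taken from left to right as drawn, either one is a Diels-Alder reaction of an azine with an alkene or allene.

One swap between the two structures: C2 carries a methyl group in the methyl member and an isopropoxy group, attached through its oxygen, in the isopropoxy member. Left-hand side of both members: two molecules. One is a six-membered ring of four nitrogens and two carbons, with a methyl group on one of the ring carbons. The other is an alkene. Labels for that left-hand side: the ring runs C3, N1, N11, C9, N4, N8, with the ring methyl on C3; the alkene carbons are C2 and C10, and C10 is the methylene end. Right-hand side of both members: one bicyclic molecule, with C2 and C10 as a two-carbon bridge between C3 and C9. New on the right: C3-C2 forms and C9-C10 forms. As drawn, no bond breaks. C2-C10 drops to a single bond, and so do C3-N1, C3-N8, C9-N4 and C9-N11, while N1-N11 and N4-N8 rise to double bonds. The changed group sits directly on C2 on both sides, so on an atom whose bonds change. On the right, that puts it next to C3 and C10.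

Right-hand side less left-hand side, taken between the separate, relaxed molecules of the two sides: that is either member's reaction energy; lower means more negative or less positive, and a lower member is named only where the two differ by more than 1.0 kcal/mol; the four numbers rest on the structures optimised at B3LYP-D3(BJ)/def2-SVP, on which the harmonic frequencies are computed at the same level; only the kind of energy changes; level and medium stay B3LYP-D3(BJ)/def2-SVP and the gas phase; the conditions behind a free energy are an ideal gas at 1 atm for each molecule, and 298.15 K; two molecules end as one in both reactions: translation and rotation are given up for vibration, a loss of entropy that the free energy counts and the electronic energy does not.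

In electronic energy, -22.6 kcal/mol is computed as the reaction energy of the methyl member, -18.0 kcal/mol as that of the isopropoxy member; the two differ by 4.6 kcal/mol, with the methyl member the lower.

For the reaction energy in free energy the calculation returns -3.0 kcal/mol for the methyl member and 0.9 kcal/mol for the isopropoxy member; the two differ by 3.9 kcal/mol, with the methyl member the lower.

The difference, the isopropoxy member's reaction energy less the methyl member's, is what a formal exchange would cost or give: the isopropoxy member's reaction forwards together with the methyl member's backwards.

The shifts from electronic energy to free energy are +19.6 kcal/mol (the methyl member) and +18.9 kcal/mol (the isopropoxy member); the difference between the two changes by 0.7 kcal/mol, from +4.6 kcal/mol to +3.9 kcal/mol.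

In this class, where 319 pairs of 277 reactions are counted, a reaction energy shifts by 18.9 kcal/mol in the median, a difference by 0.6 kcal/mol (sizes only); eight in ten differences change by 1.1 kcal/mol at most; a lower member is named in electronic energy in 233 pairs; in free energy that member stays lower in 213, gives way in none, and the call is too close in 20; the pairs counted for the class include this pair.

Given a further pair from this class, carry the difference in electronic energy over unchanged; eight times out of ten the difference in free energy lies within 1.1 kcal/mol of that; the lower member stays the lower in 213 of 233 pairs that can be ranked; one reaction energy alone shifts by 18.9 kcal/mol in the median, at least double the 0.6 kcal/mol of a difference; the 1.1 kcal/mol reflects how the differences scatter, not how accurate the harmonic treatment is.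

The rule, applied to this pair, misses by 0.7 kcal/mol, within the 1.1 kcal/mol allowed; and the methyl member keeps the lower reaction energy from electronic energy to free energy.

How often such an estimate holds was counted on some computed cases of the class; for further cases it may hold less often.

The electronic reaction energies are better taken from ωB97M-V/def2-TZVP, which on the same geometries gives -25.9 kcal/mol for the methyl member and -21.7 kcal/mol for the isopropoxy member. In free energy that makes -2.8 kcal/mol for the isopropoxy member, which is downhill, not uphill.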